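What do the drawn structures show before any energy is known? In `CC(=O)/[CH:2]=[N+:3](/C)[O-:6]` an acetyl group sits on C2 and a methyl group on N3, while O6 carries the formal negative charge. In `O=[N+]([O-])[CH:4]=[CH2:9]` the nitro group sits on C4, and C9 is a bare methylene end. C2-C9 forms and O6-C4 forms, which gives the ring of `CC(=O)[C@@H:2]1[N:3](C)[O:6][C@H:4]([N+](=O)[O-])[CH2:9]1`. In that ring the nitro carbon stands next to the ring oxygen.

How high should the climb be? The forecaster reasoned that both partners are electron-poor, so that the pairing would lack a strong push-pull character. It reasoned that both would give up conjugation as their pi systems are consumed. The barrier was therefore expected to lie somewhat above that of a simple case of this type, yet to stay limited by the low intrinsic cost that the forecaster assumed for such ring closures. For the reaction energy the forecaster argued that turning two pi bonds into two sigma bonds should release much energy, and that lost conjugation and what it mistook for a weak new bond to oxygen would take some of it back; the ring's weak bond is the existing N3-O6, not the new O6-C4.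

A barrier means nothing until its convention is fixed: the level is ωB97M-V/def2-TZVP//B3LYP-D3(BJ)/def2-SVP in the gas phase and the energies are given in electronic energy, unless something else is named; a barrier is counted from the separated molecules. On that footing the saddle point stands at a 9.2 kcal/mol barrier in electronic energy above the separated molecules at ωB97M-V/def2-TZVP//B3LYP-D3(BJ)/def2-SVP in the gas phase. The blind forecast of 13.0 kcal/mol for the barrier in electronic energy above the separated molecules at ωB97M-V/def2-TZVP//B3LYP-D3(BJ)/def2-SVP in the gas phase came out 3.8 kcal/mol too high. Across the whole step the calculation finds a -36.7 kcal/mol reaction energy in electronic energy between the separate, relaxed molecules of the two sides at ωB97M-V/def2-TZVP//B3LYP-D3(BJ)/def2-SVP in the gas phase. As to the energy released, the blind forecast of -30.0 kcal/mol for the reaction energy in electronic energy between the separate, relaxed molecules of the two sides at ωB97M-V/def2-TZVP//B3LYP-D3(BJ)/def2-SVP in the gas phase came out 6.7 kcal/mol too high.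

What does the kind of energy do to this number? As a start, going from electronic energy to electronic energy with zero-point energy at B3LYP-D3(BJ)/def2-SVP in the gas phase raises the barrier, counted from the separated molecules, by 1.2 kcal/mol. Next, going from electronic energy to enthalpy at B3LYP-D3(BJ)/def2-SVP in the gas phase moves the barrier, counted from the separated molecules, by 0.6 kcal/mol, which counts as about the same. The following kind is the free energy: going from electronic energy to free energy (harmonic, 1 atm) at B3LYP-D3(BJ)/def2-SVP in the gas phase raises the barrier, counted from the separated molecules, by 14.3 kcal/mol. How are the softest vibrations to be handled? In the treatment after Grimme each vibration's entropy lies between that of a harmonic oscillator and that of a free rotor, nearer the rotor the softer the vibration, while zero-point energy and enthalpy stay harmonic. With it the same saddle point has a 24.1 kcal/mol barrier in free energy (low modes after Grimme, 1 atm) above the separated molecules at ωB97M-V/def2-TZVP//B3LYP-D3(BJ)/def2-SVP in the gas phase. Changing the standard state leaves a 22.2 kcal/mol barrier in free energy (low modes after Grimme, 1 M) above the separated molecules at ωB97M-V/def2-TZVP//B3LYP-D3(BJ)/def2-SVP in the gas phase.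

And from where is the count taken? From the other zero the climb is a 14.0 kcal/mol barrier in electronic energy above the complex of the two partners at ωB97M-V/def2-TZVP//B3LYP-D3(BJ)/def2-SVP in the gas phase.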